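The structures in `COC(=O)c1ccc(C[CH2:8][C:7](=O)[CH:9]=[N+:1]=[N-:6])cc1>>COC(=O)c1ccc(C[CH2:8][CH:9]=[C:7]=O)cc1.[N:1]#[N:6]` put a ketone carbonyl between a diazo group and a methylene group. As drawn, from left to right, this step is a Wolff rearrangement. The reactant `COC(=O)c1ccc(C[CH2:8][C:7](=O)[CH:9]=[N+:1]=[N-:6])cc1` is an open chain of four carbons on a benzene ring, and the para position of that ring carries a methyl ester. C7 is the carbonyl carbon: it bears the oxygen and is bonded to C8 and C9. C9 is the diazo carbon: it bears one hydrogen and is bonded to N1, which is bonded in turn to the terminal N6. As drawn, N1 carries the positive formal charge and N6 the negative one. C8 is a methylene carbon: it bears two hydrogens and is bonded to C7 and to a second methylene group, which links it to the ring. The ester group is attached to the ring and is bonded to none of the reacting atoms. In this step C8-C7 breaks and C9-N1 breaks. N1 and N6 leave as `[N:1]#[N:6]`, where N1-N6, drawn double in the reactant, is a triple bond. The product `COC(=O)c1ccc(C[CH2:8][CH:9]=[C:7]=O)cc1` is a ketene: the new C8-C9 bond ties the chain to C9, C7-C9 rises to a double bond, C7 is doubly bonded to both the oxygen and C9, and C9 keeps its hydrogen. Neither product carries a formal charge. Barriers from the reactant at its lowest located minimum, in electronic energy, in the gas phase, on geometries optimised at B3LYP-D3(BJ)/def2-SVP. This step's barrier is 45.0 kcal/mol at B3LYP/def2-SVP and 44.1 kcal/mol at B3LYP-D3(BJ)/def2-SVP: it moves by -0.9 kcal/mol. Over 105 steps of the class, computed alike, that change has a median of 0.0 kcal/mol; its middle eight tenths run from -0.7 kcal/mol to +0.7 kcal/mol: this step lies under the lower end of that span. Between B3LYP/def2-SVP and B3LYP-D3(BJ)/def2-SVP the class's median move is small, 0.0 kcal/mol: on a next step of this class computed alike it is the allowance that counts: 0.7 kcal/mol around the barrier at B3LYP/def2-SVP with the median added, as in eight of ten or more of these steps. On this step itself 45.0 kcal/mol with the median added gives 45.0 kcal/mol, 0.9 kcal/mol from the 44.1 kcal/mol at B3LYP-D3(BJ)/def2-SVP: outside that allowance; without the median added the miss is 0.9 kcal/mol; this step is itself among the 105 steps counted. B3LYP-D3(BJ)/def2-SVP puts this step's barrier too high: on the same geometries ωB97M-V/def2-TZVP gives 35.1 kcal/mol.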